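`CO[C@H:8]1[CH:3]=[C:4](C2CC2)[C:2]1=O`

Take the drawn ring as a chemist would, group by group. The ring has four atoms. C8 carries the methoxy group and a hydrogen, and it is bonded to the carbonyl carbon C2. C4, on the other side of C2, carries the cyclopropyl group and is double-bonded to C3, which carries a hydrogen. The step as drawn is `CO[C@H:8]1[CH:3]=[C:4](C2CC2)[C:2]1=O>>CO/[CH:8]=[CH:3]\[C:4](C1CC1)=[C:2]=O`.

The step drawn here, read from left to right, is an electrocyclic ring opening of a cyclobutenone to a vinylketene.

Reading the two sides against each other, C2-C8 breaks and the ring opens. C2-C4 rises to a double bond, C3-C8 rises to a double bond, and C4-C3 drops to a single bond. The methoxy group stays on C8, the cyclopropyl group stays on C4, and the oxygen stays on C2.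

Anyone planning to use this opening has plain questions. How high is the barrier? Where does the product lie against the reactant? How far does each number differ from level to level?

The saddle point and the minima on both sides were optimised at B3LYP-D3(BJ)/def2-SVP, and every other level here is a single point on those structures. What follows is electronic energy at B3LYP-D3(BJ)/def2-SVP in the gas phase wherever nothing else is named, with each barrier counted from the reactant at its lowest located minimum.

For this opening the calculation arrives at a barrier of 32.9 kcal/mol in electronic energy above the reactant at its lowest located minimum at B3LYP-D3(BJ)/def2-SVP in the gas phase. Now the single points. Another functional on the basis set of the geometry gives a barrier of 35.9 kcal/mol in electronic energy above the reactant at its lowest located minimum at PBE0-D3(BJ)/def2-SVP//B3LYP-D3(BJ)/def2-SVP in the gas phase. A further functional comes with two basis sets. With the first of them, the saddle point comes out at a barrier of 37.6 kcal/mol in electronic energy above the reactant at its lowest located minimum at M06-2X/6-31G(d)//B3LYP-D3(BJ)/def2-SVP in the gas phase. With the second, the computed figure is a barrier of 37.1 kcal/mol in electronic energy above the reactant at its lowest located minimum at M06-2X/def2-TZVP//B3LYP-D3(BJ)/def2-SVP in the gas phase. Two further functionals remain. One of them gives a barrier of 38.1 kcal/mol in electronic energy above the reactant at its lowest located minimum at ωB97X-D/def2-TZVP//B3LYP-D3(BJ)/def2-SVP in the gas phase. The other gives a barrier of 38.2 kcal/mol in electronic energy above the reactant at its lowest located minimum at ωB97M-V/def2-TZVP//B3LYP-D3(BJ)/def2-SVP in the gas phase.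

Now the two ends of the step, the opened product against the closed ring. The level of the geometry has a -5.2 kcal/mol reaction energy in electronic energy between the separate, relaxed molecules of the two sides at B3LYP-D3(BJ)/def2-SVP in the gas phase. The single point with the second functional gives a -0.8 kcal/mol reaction energy in electronic energy between the separate, relaxed molecules of the two sides at PBE0-D3(BJ)/def2-SVP//B3LYP-D3(BJ)/def2-SVP in the gas phase. The pair of basis sets comes next, with a -1.3 kcal/mol reaction energy in electronic energy between the separate, relaxed molecules of the two sides at M06-2X/6-31G(d)//B3LYP-D3(BJ)/def2-SVP in the gas phase and a -3.8 kcal/mol reaction energy in electronic energy between the separate, relaxed molecules of the two sides at M06-2X/def2-TZVP//B3LYP-D3(BJ)/def2-SVP in the gas phase. The remaining two give a -1.2 kcal/mol reaction energy in electronic energy between the separate, relaxed molecules of the two sides at ωB97X-D/def2-TZVP//B3LYP-D3(BJ)/def2-SVP in the gas phase and a -1.6 kcal/mol reaction energy in electronic energy between the separate, relaxed molecules of the two sides at ωB97M-V/def2-TZVP//B3LYP-D3(BJ)/def2-SVP in the gas phase.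

The last question is the distance of each single point from the barrier at the geometry's own level, taken in the same order. Starting with the shared basis set, going from B3LYP-D3(BJ)/def2-SVP to PBE0-D3(BJ)/def2-SVP//B3LYP-D3(BJ)/def2-SVP, in electronic energy in the gas phase, raises the barrier, counted from the reactant at its lowest located minimum, by 3.0 kcal/mol. For the pair of basis sets, going from B3LYP-D3(BJ)/def2-SVP to M06-2X/6-31G(d)//B3LYP-D3(BJ)/def2-SVP, in electronic energy in the gas phase, raises the barrier, counted from the reactant at its lowest located minimum, by 4.7 kcal/mol, and going from B3LYP-D3(BJ)/def2-SVP to M06-2X/def2-TZVP//B3LYP-D3(BJ)/def2-SVP, in electronic energy in the gas phase, raises the barrier, counted from the reactant at its lowest located minimum, by 4.2 kcal/mol. Of the remaining two, going from B3LYP-D3(BJ)/def2-SVP to ωB97X-D/def2-TZVP//B3LYP-D3(BJ)/def2-SVP, in electronic energy in the gas phase, raises the barrier, counted from the reactant at its lowest located minimum, by 5.2 kcal/mol. Finally, going from B3LYP-D3(BJ)/def2-SVP to ωB97M-V/def2-TZVP//B3LYP-D3(BJ)/def2-SVP, in electronic energy in the gas phase, raises the barrier, counted from the reactant at its lowest located minimum, by 5.3 kcal/mol.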